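`[CH2:4]=[N+:1]=[N-:5].C[C:8]([N+](=O)[O-])=[CH2:9]>>C[C@@:8]1([N+](=O)[O-])[CH2:4][N:1]=[N:5][CH2:9]1`

`[CH2:4]=[N+:1]=[N-:5].CC(=O)[C:8](C)=[CH2:9]>>CC(=O)[C@@:8]1(C)[CH2:4][N:1]=[N:5][CH2:9]1`

The two reactions drawn here belong to one class: read from left to right, each is a 1,3-dipolar cycloaddition of a diazo compound to an alkene.

Notes to self. The same in the nitro member and the acetyl member: one partner is diazomethane, `[CH2:4]=[N+:1]=[N-:5]`, with C4 as its carbon, N1 in the middle and N5 at the end of the chain. The other partner in each is an alkene whose methylene end, C9, is double-bonded to C8, and C8 also carries a methyl group. No bond breaks in either reaction. Two new bonds form: C4-C8 and N5-C9. C4-N1 drops to a single bond. C8-C9 drops to a single bond. The one change is the remaining group on C8: a nitro group in the nitro member, an acetyl group, attached through its carbonyl carbon, in the acetyl member. It sits directly on a reacting atom, C8, which takes on the new bond to C4. Each product is a ring of five atoms, C8, C4, N1, N5 and C9, with a double bond between N1 and N5; C8 keeps its methyl group and the varied group.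

Two barriers that lie 1.0 kcal/mol or less apart count as too close to call; the kind of energy and the level stay the same throughout: electronic energy, at B3LYP-D3(BJ)/def2-SVP; a barrier means, for both members, the height above the separated molecules; no structure is optimised anew in the solvent model: the geometries are the gas-phase ones.

In the gas phase, the nitro member has a barrier of 9.6 kcal/mol and the acetyl member one of 11.5 kcal/mol: the two lie 1.9 kcal/mol apart, and the nitro member has the lower barrier.

The nitro member comes to a barrier of 9.7 kcal/mol in a conductor-like polarizable continuum model of acetonitrile, the acetyl member to one of 11.3 kcal/mol, a gap of 1.6 kcal/mol with the nitro member as the lower.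

The nitro member's barrier moves by +0.1 kcal/mol from the gas phase to the conductor-like model of acetonitrile, the acetyl member's by -0.2 kcal/mol; the gap between the two, counted as the acetyl member's barrier less the nitro member's, changes from +1.9 kcal/mol to +1.6 kcal/mol, by 0.3 kcal/mol.

Across 120 counted pairs of 137 reactions in this class, a single barrier moves by a median of 0.8 kcal/mol, the gap of a pair by a median of 0.5 kcal/mol, signs left aside; eight of ten gaps keep within 1.1 kcal/mol; where the gap is called in the gas phase, in 100 pairs, the order holds in the conductor-like model of acetonitrile in 95, turns in none and is too close to call in 5; the count holds this pair too.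

When a further pair of the class is taken up, the gap in the gas phase stands for the gap in the conductor-like model of acetonitrile, give or take 1.1 kcal/mol in eight cases of ten; the barriers themselves move somewhat further: 0.8 kcal/mol in the median against 0.5 kcal/mol, less than twice as far; these numbers are on the change of medium alone, not on how true the continuum model is.

With 0.3 kcal/mol, the move of this pair's gap lies within the 1.1 kcal/mol that eight of ten keep; the pair's order holds: the nitro member has the lower barrier in the gas phase and in the conductor-like model of acetonitrile.

How often such an estimate holds was counted on some computed cases of the class; for further cases it may hold less often.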